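How high is the barrier when an amide turns about its carbon-nitrogen bond with an aromatic ring on the nitrogen? The drawings of two molecules put that question in concrete form: `COc1c[c:4]([NH:6][C:5](/[C:1](C#N)=C/c2ccccc2C(F)(F)F)=[O:2])cc(OC)c1OC`, compound P, and `c1ccc(Cn2nnc3c2nc(-c2ccccc2)n[c:8]3[NH:7][C:9](=[O:10])[c:12]2cccs2)cc1`, compound Q. The step, each time, is a turn around the bond from carbon to nitrogen in an N-aryl amide. Reading either drawing begins at the axis. In both, a carbonyl carbon is bonded to a nitrogen, and that nitrogen carries one hydrogen and one aromatic ring carbon. These two atoms on the nitrogen are the neighbours to follow for the carbonyl oxygen. The drawings part at the groups on the axis. In compound P, the carbonyl carbon C5 is bonded to C1, an alkene carbon that bears a nitrile group and is doubly bonded to a carbon carrying a benzene ring with a trifluoromethyl group, while N6 is bonded to C4 of a benzene ring bearing methoxy groups. In compound Q, the carbonyl carbon C9 is bonded to C12 of a thiophene ring, beside its sulfur, while N7 is bonded to C8 of a pyrimidine ring. That pyrimidine is fused to a triazole ring carrying a benzyl group, and a phenyl group sits between its nitrogens. A neural network potential named OrbMol v2 provided both geometries and energies. Each path is read at three points, named the outset, the top and the finish. The path of compound P comes first. The side of O2 of compound P is held by C4 at the outset and by H6 at the finish. C5-N6 of compound P reads 1.43 Å at the top, against 1.36 Å at the outset and 1.36 Å at the finish. The group joined through C4-N6 of compound P turns as well, and C5-C1 of compound P turns as well on the way. The path of compound Q follows the same order of reading. The side of O10 of compound Q is held by C8 at the outset and by H7 at the finish. C9-N7 of compound Q goes from 1.40 Å at the outset to 1.46 Å at the top and to 1.40 Å at the finish. The group joined through N7-C8 of compound Q turns as well, and a turn about C9-C12 of compound Q comes with the motion. Each molecule has one computed transition state here, and more may exist. Energies complete the account of the two paths. The scale is gas-phase electronic energy, from the starting minimum. The two paths pass over a saddle point 16.1 kcal/mol above the start for compound P and a 5.2 kcal/mol barrier for compound Q. Each barrier comes from one starting conformer only. The step of compound P ends 1.0 kcal/mol above its start, and the end minus the start of compound Q is 0.4 kcal/mol, too little to call one the lower. The potential approximates ωB97M-V/def2-TZVPD. The two barriers can now be set side by side. Compound Q passes over a barrier 10.9 kcal/mol lower than that of compound P. This comparison pairs a methoxy-bearing benzene ring with a fused ring system, and an alkene carbon with a thiophene carbon. These molecules differ in more than the groups beside the axis.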